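How high is the barrier for `CC(C)C[C:9](=[O:2])[CH2:6][B:5]1OCCCO1>>CC(C)C[C:9]([O:2][B:5]1OCCCO1)=[CH2:6]`, and how much does that number depend on the level of theory?

Start with the bonds that have to be made and broken: B5-O2 forms and B5-C6 breaks. Boron starts on the carbon C6 and ends on the oxygen O2. The carbon skeleton answers in the drawing: C6-C9 rises to a double bond and C9-O2 drops to a single bond.

Now read the left side atom by atom. C9 is the carbonyl carbon, and it carries O2, an isobutyl group and the methylene carbon C6. C6 carries B5, and B5 belongs to a six-membered ring of boron, two oxygens and three carbons. On the right side that ring is intact. B5 is now bonded to its two ring oxygens and to O2, and O2 bridges B5 and C9. C6 has become a methylene end, joined to C9 by the double bond. Neither structure carries a formal charge. The atoms C6, C9 and O2 form a chain of three, and boron passes from one end of that chain to the other.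

The step drawn here, read from left to right, is a 1,3-shift of boron from carbon to oxygen in an alpha-boryl ketone.

The structures alone leave the numbers open. How high does the saddle point lie above the reactant? What energy separates the two ends of the path? And how far do those two values differ from one level of theory to the next, while the structures stay as they are?

The saddle point and the minima on both sides were optimised at B3LYP-D3(BJ)/def2-SVP. Every other level here is a single point on those optimised structures. Unless something else is named, an energy here is an electronic energy at B3LYP-D3(BJ)/def2-SVP in the gas phase and a barrier is counted from the reactant at its lowest located minimum.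

For the climb from the reactant, the calculation gives a barrier of 27.5 kcal/mol above the reactant at its lowest located minimum, in electronic energy at B3LYP-D3(BJ)/def2-SVP in the gas phase. The other end of the path comes with a -10.4 kcal/mol reaction energy between the reactant and the product, each at its lowest located minimum, in electronic energy at B3LYP-D3(BJ)/def2-SVP in the gas phase.

Now the other levels, one basis set after another, keeping the functional. Take B3LYP-D3(BJ)/6-31G(d) on the same structures. That single point yields a barrier of 28.2 kcal/mol above the reactant at its lowest located minimum, in electronic energy at B3LYP-D3(BJ)/6-31G(d)//B3LYP-D3(BJ)/def2-SVP in the gas phase. Beside it stands a -9.5 kcal/mol reaction energy between the reactant and the product, each at its lowest located minimum, in electronic energy at B3LYP-D3(BJ)/6-31G(d)//B3LYP-D3(BJ)/def2-SVP in the gas phase. From B3LYP-D3(BJ)/def2-SVP to B3LYP-D3(BJ)/6-31G(d)//B3LYP-D3(BJ)/def2-SVP the barrier, counted from the reactant at its lowest located minimum, moves by 0.7 kcal/mol: the two values count as about the same; both barriers are in electronic energy in the gas phase.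

Next in the series comes B3LYP-D3(BJ)/def2-TZVP, again on the structures from the optimisation. What stands at the saddle point now? This single point returns a barrier of 29.5 kcal/mol above the reactant at its lowest located minimum, in electronic energy at B3LYP-D3(BJ)/def2-TZVP//B3LYP-D3(BJ)/def2-SVP in the gas phase. The two ends of the path come with a -9.8 kcal/mol reaction energy between the reactant and the product, each at its lowest located minimum, in electronic energy at B3LYP-D3(BJ)/def2-TZVP//B3LYP-D3(BJ)/def2-SVP in the gas phase. From B3LYP-D3(BJ)/def2-SVP to B3LYP-D3(BJ)/def2-TZVP//B3LYP-D3(BJ)/def2-SVP the barrier, counted from the reactant at its lowest located minimum, rises by 2.0 kcal/mol; both barriers are in electronic energy in the gas phase.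

One single point on those structures remains, with another functional and another basis set. Its answer for the saddle point is a barrier of 29.4 kcal/mol above the reactant at its lowest located minimum, in electronic energy at ωB97X-D/6-311+G(d,p)//B3LYP-D3(BJ)/def2-SVP in the gas phase. For the two ends of the path it returns a -6.0 kcal/mol reaction energy between the reactant and the product, each at its lowest located minimum, in electronic energy at ωB97X-D/6-311+G(d,p)//B3LYP-D3(BJ)/def2-SVP in the gas phase. From B3LYP-D3(BJ)/def2-SVP to ωB97X-D/6-311+G(d,p)//B3LYP-D3(BJ)/def2-SVP the barrier, counted from the reactant at its lowest located minimum, rises by 1.9 kcal/mol; both barriers are in electronic energy in the gas phase.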